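`Fc1ccc([N:9]=[N+:8]=[N-:4])cc1.O=C1OC[CH:1]=[CH:3]1`

The ring in which the bonds change has five atoms at the saddle point, N9, N8, N4, C3 and C1, and they come from the two molecules of the reaction `Fc1ccc([N:9]=[N+:8]=[N-:4])cc1.O=C1OC[CH:1]=[CH:3]1>>O=C1OC[C@H:1]2[N:9](c3ccc(F)cc3)[N:8]=[N:4][C@@H:3]12`. The first molecule carries a chain of three nitrogen atoms, N9, N8 and N4, with N9 attached to a benzene ring that has a fluorine atom para to N9. N8 bears the formal positive charge and N4 the formal negative charge. The second molecule is a five-membered ring of four carbon atoms and one oxygen atom, with an ester group inside the ring and the double bond C1-C3. C3 is attached to the carbonyl carbon, and C1 to the methylene carbon. Between the two molecules, N9-C1 forms and N4-C3 forms. In the same step C1-C3 drops to a single bond, and N9-N8 drops to a single bond. The nitrogen atom with the aryl group thus ends on the carbon next to the methylene group, and N4 ends on the carbon next to the carbonyl group. The step drawn here, read from left to right, is a 1,3-dipolar cycloaddition of an azide to an alkene.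

The saddle point and the minima on both sides were optimised at B3LYP-D3(BJ)/def2-SVP, in gas phase. Every other level named below is a single point on those geometries. How high is the barrier at the level of the geometry? What does each of the other levels do to that barrier, and in which direction? And what reaction energy belongs to each level? Unless something else is named, barriers are counted from the separated molecules and given in electronic energy, in the gas phase, at B3LYP-D3(BJ)/def2-SVP.

Three levels stand beside the geometry's own: two share a functional and differ in basis set, and two share a basis set and differ in functional. The order here runs from M06-2X/6-311+G(d,p) to M06-2X/def2-TZVP, with its second basis set, and then to ωB97X-D/6-311+G(d,p), with the second functional. The shifts come first. Set against B3LYP-D3(BJ)/def2-SVP, M06-2X/6-311+G(d,p)//B3LYP-D3(BJ)/def2-SVP raises the barrier, counted from the separated molecules, by 4.2 kcal/mol; both barriers are in electronic energy in the gas phase. Turning to the second basis set, set against B3LYP-D3(BJ)/def2-SVP, M06-2X/def2-TZVP//B3LYP-D3(BJ)/def2-SVP raises the barrier, counted from the separated molecules, by 8.0 kcal/mol; both barriers are in electronic energy in the gas phase. For the third level, set against B3LYP-D3(BJ)/def2-SVP, ωB97X-D/6-311+G(d,p)//B3LYP-D3(BJ)/def2-SVP raises the barrier, counted from the separated molecules, by 4.4 kcal/mol; both barriers are in electronic energy in the gas phase.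

For the barriers themselves, in the same order and headed by the geometry's own level, keeping the structures of the saddle point and of the minima on both sides as B3LYP-D3(BJ)/def2-SVP gave them, the barrier in electronic energy above the separated molecules in the gas phase is 13.6 kcal/mol at B3LYP-D3(BJ)/def2-SVP, 17.8 kcal/mol at M06-2X/6-311+G(d,p), 21.6 kcal/mol at M06-2X/def2-TZVP and 18.0 kcal/mol at ωB97X-D/6-311+G(d,p).

Now the reaction energies, in that order again. The step as drawn comes with a -22.0 kcal/mol reaction energy between the separate, relaxed molecules of the two sides, in electronic energy at B3LYP-D3(BJ)/def2-SVP in the gas phase. Next stands a -24.5 kcal/mol reaction energy between the separate, relaxed molecules of the two sides, in electronic energy at M06-2X/6-311+G(d,p)//B3LYP-D3(BJ)/def2-SVP in the gas phase. The second basis set brings a -20.8 kcal/mol reaction energy between the separate, relaxed molecules of the two sides, in electronic energy at M06-2X/def2-TZVP//B3LYP-D3(BJ)/def2-SVP in the gas phase. The second functional closes the series with a -25.0 kcal/mol reaction energy between the separate, relaxed molecules of the two sides, in electronic energy at ωB97X-D/6-311+G(d,p)//B3LYP-D3(BJ)/def2-SVP in the gas phase.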